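We begin at the reactant end of the path, where every bond still stands as the two reactants draw it. Here is the step on the board: `Br[C:4]#[N+:7][O-:6].C/[CH:1]=[CH:5]/CO>>C[C@@H:1]1[C:4](Br)=[N:7][O:6][C@H:5]1CO`. The step drawn here, read from left to right, is a 1,3-dipolar cycloaddition of a nitrile oxide to an alkene.

Let us read the left side atom by atom. In one reactant a bromine sits on C4, C4 is joined to N7 by a triple bond, and N7 carries O6. The formal charges are plus on N7 and minus on O6. In the other reactant C1 and C5 share a double bond, C1 bears a methyl group and C5 bears a hydroxymethyl group.

The right side holds a ring of five atoms. Going round it from C1 we meet C4, N7, O6 and C5, and then come back to C1. The bromine stays on C4, the methyl group on C1 and the hydroxymethyl group on C5. Two bonds form, C4-C1 and O6-C5. C1-C5 drops to a single bond. C4-N7 is drawn triple on the left and double on the right.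

Three things stay open at this stage: where the transition state lies, how high the barrier stands, and how far the two forming bonds have come there. Those are the structures; now the path.

Two conventions go on the board. Unless something else is named, an energy here is an electronic energy at B3LYP-D3(BJ)/def2-SVP in the gas phase and a barrier is counted from the complex of the two partners. Bond orders are Wiberg bond orders in the IAO basis and charges are IAO charges.

Our eyes go to the atoms C4, C1, O6 and C5. At 1% of the stretch of the path in which the bonds change, the electronic energy at B3LYP-D3(BJ)/def2-SVP in the gas phase is 6.9 kcal/mol above the complex of the two partners, with C4-C1 at 2.59 Å (bond order 0.06), O6-C5 at 2.73 Å (0.04).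

Where does the transition state lie? The transition state lies at 25% of the stretch of the path in which the bonds change.

And where do C4-C1 and O6-C5 stand at the transition state? At 25% of the stretch of the path in which the bonds change, the electronic energy at B3LYP-D3(BJ)/def2-SVP in the gas phase is 10.6 kcal/mol above the complex of the two partners, with C4-C1 at 2.27 Å (bond order 0.25), O6-C5 at 2.51 Å (0.16).

How high is the barrier? The calculated climb comes out as a 10.6 kcal/mol barrier at B3LYP-D3(BJ)/def2-SVP in the gas phase, in electronic energy, above the complex of the two partners. Beside it stands a 14.3 kcal/mol barrier at ωB97M-V/def2-TZVP//B3LYP-D3(BJ)/def2-SVP in the gas phase, in electronic energy, above the complex of the two partners.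

How far have the two forming bonds come at the transition state? Early or late is judged here by the bond orders: on average the two forming bonds have come 22% of their way at the transition state (early under 40%, late over 60%), which makes it early; the place on the way, in per cent of the stretch, is a second measure. The path has a single stage.

We return to C4, C1, O6 and C5. At 98% of the stretch of the path in which the bonds change, the electronic energy at B3LYP-D3(BJ)/def2-SVP in the gas phase is 37.4 kcal/mol below the complex of the two partners, with C4-C1 at 1.55 Å (bond order 0.96), O6-C5 at 1.66 Å (0.81).

At 98% of that stretch the path is not yet at its end: the energy there lies 8.3 kcal/mol above the minimum at the product end of the path. The calculation gives a reaction energy of -45.7 kcal/mol at B3LYP-D3(BJ)/def2-SVP in the gas phase, in electronic energy, between the minima at the two ends of the path. For steps of this kind the more reliable ωB97M-V/def2-TZVP puts the reaction energy about 10 kcal/mol lower than B3LYP-D3(BJ)/def2-SVP does, which would make it about -56 kcal/mol for this step.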